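How far along its path does the saddle point of this step lie, and where does that place the step among others of its class?

Read off the drawing `N#CC[C:4]#[N+:5][S-:3].C[C:8](c1cccnc1)=[CH2:6]>>C[C@:8]1(c2cccnc2)[S:3][N:5]=[C:4](CC#N)[CH2:6]1`, the reacting atoms carry the following groups. C4 bears a cyanomethyl group: a methylene carbon links it to a cyano group. C4 is also triple-bonded to N5, and N5 is joined to S3. N5 carries the formal positive charge and S3 the formal negative charge. In the alkene `[CH2:6]=[C:8](C)c1cccnc1`, C8 bears a methyl group and a pyridine ring and carries no hydrogen. The pyridine ring is attached through a carbon two bonds away from the ring nitrogen. C6, the other alkene carbon, is a methylene end with two hydrogens and no substituent. Every substituent of the alkene thus stands on C8.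

As drawn, from left to right, this step is a 1,3-dipolar cycloaddition of a nitrile sulfide to an alkene.

The nitrile sulfide `N#CC[C:4]#[N+:5][S-:3]` brings C4 and S3 as its two termini, with N5 between them, and the alkene brings C6 and C8. Two bonds form. C4-C6 forms between the carbon bearing the cyanomethyl group and the methylene end of the alkene. S3-C8 forms between the sulfur and the carbon bearing the methyl group and the pyridine ring. In the same step C4-N5 drops to a double bond and C6-C8 drops to a single bond. Nitrogen and sulfur stay joined by a single bond.

The product is `C[C@@:8]1(c2cccnc2)[CH2:6][C:4](CC#N)=[N:5][S:3]1`, and it holds a five-membered ring. That ring runs from C8 to S3, on to N5, C4 and C6, and back to C8. The formal charges of the nitrile sulfide are gone from the drawing. C8 now carries four different groups: the methyl group, the pyridine ring, S3 and C6. It is drawn with one configuration. C4 keeps its cyanomethyl group and is now double-bonded to N5 and single-bonded to C6. C6 is a ring methylene between C4 and C8. The methyl group, the pyridine ring and the cyano group are drawn unchanged on both sides.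

Counted from the complex of the two partners, the energies are electronic, at B3LYP-D3(BJ)/def2-SVP in the gas phase; how far a bond has come is measured by the share made of its change in Wiberg bond order from end to end of the path. 10.5 kcal/mol is the barrier, -37.5 kcal/mol the reaction energy. At the saddle point C4-C6 measures 2.21 Å (bond order 0.28) and S3-C8 measures 3.10 Å (bond order 0.15). The 410 steps of its class, computed alike, have a median of 27% for how far the two forming bonds have come at the saddle point, and eight of ten lie between 22% and 32%; here it is 23% on the mean: this step lies at the lower edge of that span, within a point of its end. Up to a reaction energy of -33.6 kcal/mol, their median, these steps make up the more downhill half, with saddle points at a median of 26%; the other half at 29%: in this class the bonds have come less far at the saddle points of the more downhill steps; this step is of the more downhill half. Three classes computed alike, in the order of their median reaction energies, each with that median and with the median of how far the bonds have come at its saddle points: this step's class, 410 steps: -33.6 kcal/mol, 27%; a transfer of two hydrogens from formic acid to an imine, drawn as one step, 37 steps: -17.3 kcal/mol, 50%; a [2+2] cycloreversion of a cyclobutanone to a ketene and an alkene, 32 steps: +22.7 kcal/mol, 52%. In this step's class the bonds have come within 5 points of the class's median in eight of ten or more of the steps: so much to allow for on a next step of the class; less far the more downhill that next step is. With the geometries unchanged, a better level, ωB97M-V/def2-TZVP, gives this step a reaction energy of -47.8 kcal/mol. At ωB97M-V/def2-TZVP the median reaction energy for this step's class would be about -44 kcal/mol in place of -33.6 kcal/mol.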